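Three nitrogens stand in a row in `CC(=O)[N-:8]/[N+:9](C)=[N:3]/C(F)(F)F`: N8 bears an acetyl group and the formal negative charge, N9 bears a methyl group and the formal positive charge, and N3 bears a trifluoromethyl group. The alkene `C[CH:6]=[CH2:1]` has a methyl group on C6 and a methylene end at C1. The whole step reads `CC(=O)[N-:8]/[N+:9](C)=[N:3]/C(F)(F)F.C[CH:6]=[CH2:1]>>CC(=O)[N:8]1[N:9](C)[N:3](C(F)(F)F)[C@@H:6](C)[CH2:1]1`. In the product N3-C6 and N8-C1 are new bonds, so a five-membered ring closes. The transition state of this path is exo, its five reacting atoms forming a ring. As drawn, from left to right, this step is a 1,3-dipolar cycloaddition of an azimine to an alkene.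

What would one forecast from these structures alone? The forecaster judged azimines to be reactive dipoles with small frontier-orbital gaps. It reasoned that the acetyl group would spread the negative charge and lower the donor orbital of the dipole. It reasoned that the trifluoromethyl group would make N3 a more electrophilic end. It judged that the alkene would be neither a strong donor nor a strong acceptor, so that the orbital match should be moderate. It expected N3-C6 to lead, and that lead should keep the barrier in the range of a dipole with an unactivated alkene.

The forecaster reasoned that two strong single bonds would replace the carbon-carbon pi bond and the nitrogen-nitrogen pi bond of a high-energy dipole. It expected three costs on the other side: lost conjugation between acetyl group and anion, repulsion among lone pairs along the three nitrogens, and the closing of the ring. It concluded that the balance should still favour the product.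

How high does the calculation place the saddle point? The level is ωB97M-V/def2-TZVP//B3LYP-D3(BJ)/def2-SVP in the gas phase and the energies are given in electronic energy, unless something else is named; a barrier is counted from the separated molecules. It finds a barrier in electronic energy above the separated molecules at ωB97M-V/def2-TZVP//B3LYP-D3(BJ)/def2-SVP in the gas phase that comes to 10.3 kcal/mol. The blind forecast of 19.0 kcal/mol for the barrier in electronic energy above the separated molecules at ωB97M-V/def2-TZVP//B3LYP-D3(BJ)/def2-SVP in the gas phase came out 8.7 kcal/mol too high.

What happens to this number in the other kinds of energy? The next entry in the series is a barrier in electronic energy with zero-point energy above the separated molecules at ωB97M-V/def2-TZVP//B3LYP-D3(BJ)/def2-SVP in the gas phase that comes to 12.1 kcal/mol. Then comes a barrier in enthalpy above the separated molecules at ωB97M-V/def2-TZVP//B3LYP-D3(BJ)/def2-SVP in the gas phase that comes to 11.2 kcal/mol.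

The free energy of activation is the difference in free energy between the transition state and the separated reactants, the quantity that enters the rate of the step. The first free-energy figure is a barrier in free energy (harmonic, 1 atm) above the separated molecules at ωB97M-V/def2-TZVP//B3LYP-D3(BJ)/def2-SVP in the gas phase that comes to 25.6 kcal/mol. The treatment of the low modes gives a barrier in free energy (low modes after Grimme, 1 atm) above the separated molecules at ωB97M-V/def2-TZVP//B3LYP-D3(BJ)/def2-SVP in the gas phase that comes to 25.6 kcal/mol. The change of standard state brings a barrier in free energy (harmonic, 1 M) above the separated molecules at ωB97M-V/def2-TZVP//B3LYP-D3(BJ)/def2-SVP in the gas phase that comes to 23.7 kcal/mol. With both changes the calculation has a barrier in free energy (low modes after Grimme, 1 M) above the separated molecules at ωB97M-V/def2-TZVP//B3LYP-D3(BJ)/def2-SVP in the gas phase that comes to 23.7 kcal/mol.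

Where does the step lead? The path ends with a reaction energy of -39.3 kcal/mol in electronic energy between the minima at the two ends of the path at ωB97M-V/def2-TZVP//B3LYP-D3(BJ)/def2-SVP in the gas phase. The geometry method gives a reaction energy of -34.9 kcal/mol in electronic energy between the minima at the two ends of the path at B3LYP-D3(BJ)/def2-SVP in the gas phase. The balance stands at a reaction energy of -52.8 kcal/mol in electronic energy between the separate, relaxed molecules of the two sides at ωB97M-V/def2-TZVP//B3LYP-D3(BJ)/def2-SVP in the gas phase. The blind forecast of -30.0 kcal/mol for the reaction energy in electronic energy between the separate, relaxed molecules of the two sides at ωB97M-V/def2-TZVP//B3LYP-D3(BJ)/def2-SVP in the gas phase came out 22.8 kcal/mol too high.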